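`COC(=O)C[C:4]#[N+:6][S-:7].c1ccc([C:5]#[CH:9])nc1`

Two bonds have to be made, C4-C9 and S7-C5, and no bond has to be broken outright. What a sceptic needs to see first is the drawing itself: `COC(=O)C[C:4]#[N+:6][S-:7].c1ccc([C:5]#[CH:9])nc1>>COC(=O)C[c:4]1[n:6][s:7][c:5](-c2ccccn2)[cH:9]1`. On the left, C4 is triple-bonded to N6, N6 carries a formal positive charge, and S7, bonded to N6, carries a formal negative charge. C4 also bears a methylene group, and that methylene group bears the ester group. In the second partner, C5 and C9 are joined by a triple bond; C5 bears the pyridine ring and C9 bears a hydrogen. On the right, the formal charges are gone and the atoms C4, N6, S7, C5 and C9 stand in one ring. C4-N6 and C9-C5 are drawn as triple bonds on the left and as ring bonds on the right.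

As drawn, from left to right, this step is a 1,3-dipolar cycloaddition of a nitrile sulfide to an alkyne.

The drawn structures give the two ends and nothing between them. They cannot say where the atoms stand on the way, nor what the way costs. Any claim about how the bonds change needs a measure, and here bond orders are Wiberg bond orders in the IAO basis.

So what has to be known? Where on the path does the transition state lie? Do C4-C9 and S7-C5 change together, or one after the other? How high is the barrier, and does the path stop at an intermediate on its way?

One convention comes before any height: unless something else is named, an energy here is an electronic energy at B3LYP-D3(BJ)/def2-SVP in the gas phase, and a barrier is counted from the complex of the two partners.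

Start with the location. The transition state lies at 26% of the stretch of the path in which the bonds change. Judged by how far the bond changes have come, the transition state is early.

What does the molecule look like there? The pairs to inspect are C4 with C9 and S7 with C5, each pair unbonded in the drawn reactants. 26% into the stretch of the path in which the bonds change, the electronic energy at B3LYP-D3(BJ)/def2-SVP in the gas phase stands at 15.3 kcal/mol above the complex of the two partners; C4-C9 is 2.47 Å long (bond order 0.19), S7-C5 is 2.64 Å long (0.20).

How high is the barrier, then? The calculation finds a barrier in electronic energy above the complex of the two partners at B3LYP-D3(BJ)/def2-SVP in the gas phase that comes to 15.3 kcal/mol. Beside it stands a barrier in electronic energy above the complex of the two partners at ωB97M-V/def2-TZVP//B3LYP-D3(BJ)/def2-SVP in the gas phase that comes to 18.7 kcal/mol.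

A sceptic next sets the two new bonds side by side. Which of them has come further at the transition state? At the transition state, S7-C5 and C4-C9 are about equally far along. And where along the stretch does each reach the midpoint of its change? C4-C9 is half changed at 54% of the stretch of the path in which the bonds change, and S7-C5 is half changed at 54% of that stretch.

Does an intermediate interrupt the path between the reactant end and the product end? The path runs in one stage.

One more look is needed on the far side of the transition state. The two pairs are the same, and their lengths and orders can now be set against those at the saddle point, along with the place of the energy relative to the complex. 74% into the stretch of the path in which the bonds change, the electronic energy at B3LYP-D3(BJ)/def2-SVP in the gas phase stands at 26.2 kcal/mol below the complex of the two partners; C4-C9 is 1.74 Å long (bond order 0.95), S7-C5 is 2.18 Å long (0.83). Even so, the point at 74% of that stretch is not the path's end: its energy stands 50.3 kcal/mol above the minimum at the product end of the path. The step as a whole carries a reaction energy of -76.5 kcal/mol in electronic energy between the minima at the two ends of the path at B3LYP-D3(BJ)/def2-SVP in the gas phase.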